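`C/[CH:9]=[CH:7]/N.[H]/N=[C:2](/C)[NH2:6]`

Take the ring of four atoms at the saddle point, the ring in which the bonds change: C2, N6, C7 and C9. Here is the reaction as drawn: `C/[CH:9]=[CH:7]/N.[H]/N=[C:2](/C)[NH2:6]>>[H]/N=[C:2](/C)[C@H:9](C)[CH:7](N)[NH2:6]`. The bonds that change in this step: a carbon-carbon bond forms, a carbon-nitrogen bond forms, a carbon-nitrogen bond breaks and a carbon-carbon double bond becomes a single bond; the members of its class, steps that start from two molecules, drawn from a public data set and recomputed here, share this pattern. The class takes in which changing bonds share an atom and leaves out all else in a structure; in size the members go up to 10 non-hydrogen atoms.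

What are the two molecules? One is a short alkene: the double bond joins C9, which bears a methyl group and a hydrogen, to C7, which bears an amino group and a hydrogen. The other is an amidine: C2 bears a methyl group, a double bond to a nitrogen that carries a hydrogen, and a single bond to the amino nitrogen N6. You start, then, with N6 on C2, and with C7 and C9 doubly bonded.

What happens between them? C2-N6 breaks. Where does C2 go? To C9: C2-C9 forms. And where does N6 go? To C7: N6-C7 forms. C7-C9 drops to a single bond.

What is new in the product? It is an open chain in which C9 is a stereocentre bearing C2, C7, a methyl group and a hydrogen, and C7 bears two amino groups, one of them N6, and a hydrogen.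

The two barriers are taken from the separated molecules; one level serves throughout, B3LYP-D3(BJ)/def2-SVP in the gas phase, for geometries and harmonic frequencies too; in this class two molecules meet at the saddle point. A barrier with zero-point energy is the electronic barrier plus the change in the energy that vibrations retain at absolute zero. This step's barrier goes from 53.3 kcal/mol in electronic energy to 54.6 kcal/mol with zero-point energy: by +1.3 kcal/mol. 210 steps of the class are counted: their median correction is +1.1 kcal/mol, and four of five run from +0.3 kcal/mol to +1.9 kcal/mol; this step's correction lies inside that range. For a further step of the class: its electronic barrier plus 1.1 kcal/mol, margin 0.8 kcal/mol: enough in at least four of five counted steps. Here: 53.3 kcal/mol plus 1.1 kcal/mol makes 54.4 kcal/mol, against 54.6 kcal/mol computed: 0.2 kcal/mol apart, inside the margin.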